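Which bonds change in this step between which atoms, how far apart do its barriers lie in two kinds of calculation, where does it stand among its class, and what allowance goes with a next step of that class?

In `COC/[CH:9]=[S+:7]/[O-:1]` the carbon C9 bears one hydrogen and a methoxymethyl group, whose methylene stands right next to C9, with the ether oxygen one atom further out. C9 is double-bonded to S7, which carries a formal positive charge and no further carbon group. S7 is bonded to the terminal O1, which carries a formal negative charge. In `C[C:5]#[C:4]Br` the two reacting atoms are the ends of the triple bond C4-C5: C4 bears a bromine, C5 bears a methyl group, and neither bears a hydrogen.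

The step as drawn is `COC/[CH:9]=[S+:7]/[O-:1].C[C:5]#[C:4]Br>>COC[C@H:9]1[S:7][O:1][C:5](C)=[C:4]1Br`. As drawn, from left to right, this step is a 1,3-dipolar cycloaddition of a sulfine (a thiocarbonyl oxide) to an alkyne.

Two bonds form. C9-C4 joins the carbon of the sulfine to the bromine-bearing end of the alkyne, and O1-C5 joins the oxygen of the sulfine to the methyl-bearing end. C9-S7 drops to a single bond, and C4-C5 drops to a double bond. At the saddle point, the reacting atoms C9, S7, O1, C5 and C4 form a ring of five atoms.

The product `COC[C@H:9]1[S:7][O:1][C:5](C)=[C:4]1Br` has a new five-membered ring in which the formal charges are gone. C9 is now a stereocentre, drawn as a single configuration, and it bears the hydrogen, the methoxymethyl group, S7 and C4.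

Gas phase, electronic energies, barriers from the separated molecules; the geometries come from B3LYP-D3(BJ)/def2-SVP. Between B3LYP/def2-SVP and B3LYP-D3(BJ)/def2-SVP this step's barrier moves by -9.3 kcal/mol: from 17.7 kcal/mol to 8.4 kcal/mol. Eight of ten of the 511 steps of its class computed alike show a move between -10.6 kcal/mol and -6.8 kcal/mol, with a median of -8.9 kcal/mol: this step lies inside that span. A next step of this class computed alike: its barrier at B3LYP/def2-SVP plus the class's median, give or take 2.1 kcal/mol, is what to expect at B3LYP-D3(BJ)/def2-SVP: it held in eight of ten or more of these steps. Held against this step: the sum, 8.8 kcal/mol, lies 0.4 kcal/mol from the barrier at B3LYP-D3(BJ)/def2-SVP, 8.4 kcal/mol: inside the allowance. Oxidised sulfur needs a larger basis than def2-SVP. With the geometries unchanged, a better level, ωB97M-V/def2-TZVP, gives this step a barrier of 19.3 kcal/mol.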